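Two bonds have to be made, and the drawing names them: `COC(=O)[C:3]#[N+:5][N-:8]C.FC(F)(F)C[C:4]#[CH:6]>>COC(=O)[c:3]1[n:5][n:8](C)[cH:6][c:4]1CC(F)(F)F` joins C3 to C4 and N8 to C6. As drawn, from left to right, this step is a 1,3-dipolar cycloaddition of a nitrile imine to an alkyne.

What does the nitrile imine bring to these bonds? It brings a chain of three atoms, C3, N5 and N8. C3 carries a methyl ester group and is drawn with a triple bond to N5. N5 bears the formal positive charge and has no substituent. N8 bears the formal negative charge and a methyl group.

What does the alkyne bring? It brings C4 and C6, joined by a triple bond at the end of the molecule. C6 carries a hydrogen. C4 carries a methylene group, and that methylene group carries a trifluoromethyl group.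

Which ends meet? The two ends of the chain each find one alkyne carbon. C3, with the ester group, meets C4, with the methylene group. N8, with its methyl group, meets C6, with its hydrogen.

What is new in the product? It is a neutral five-membered ring of C3, N5, N8, C6 and C4, and the two drawn triple bonds, C3-N5 and C4-C6, now stand in that ring. C3 bears the ester group beside the fluorinated side chain on C4, while N8 keeps its methyl group beside C6 and its hydrogen.

Barriers from the complex of the two partners, in electronic energy, in the gas phase, on geometries optimised at B3LYP-D3(BJ)/def2-SVP. The barrier of this step: 13.4 kcal/mol at B3LYP-D3(BJ)/def2-SVP; 14.0 kcal/mol at ωB97M-V/def2-TZVP; the move, +0.6 kcal/mol. In its class 121 steps are computed alike, median move +1.7 kcal/mol; between +0.7 kcal/mol and +2.5 kcal/mol fall eight of ten moves: this step lies under the lower end of that span. For a next step computed alike expect the barrier at ωB97M-V/def2-TZVP within 1.0 kcal/mol of its barrier at B3LYP-D3(BJ)/def2-SVP plus the class's median: no fewer than eight of ten counted steps lay within the allowance. With no median added, this step's two barriers, 13.4 kcal/mol and 14.0 kcal/mol, are 0.6 kcal/mol apart; the class's median added gives a sum of 15.1 kcal/mol, 1.1 kcal/mol away: outside the allowance; for this one step adding the median widens the miss. This step belongs to the 121 steps counted.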